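`[H]/N=[C:1]1\[C:12](=C)[C:4](=O)[CH2:2]1>>N=[C:1]=[CH2:2].C=[C:12]=[C:4]=O` is the first reaction of this discussion and `C[NH:3][C:7](=O)[C:5]#[CH:10]>>C[NH:3][CH:10]=[C:5]=[C:7]=O` is the second reaction. They share no molecule. Both are taken as drawn, with labels on the atoms whose bonds change.

What goes into the first reaction is `[H]/N=[C:1]1\[C:12](=C)[C:4](=O)[CH2:2]1`, a single molecule built on a ring of four carbon atoms. Each ring carbon has a character of its own. C1 carries an exocyclic imine whose nitrogen bears one hydrogen. C2 is a methylene group. C4 is a carbonyl carbon. C12 carries an exocyclic methylene group through a double bond. Round the ring the links run from C1 to C12, from C12 to C4, from C4 to C2 and from C2 back to C1. Two of these ring bonds, on opposite sides of the ring, are given up: C2-C4 breaks, and C1-C12 breaks. The two ring bonds that remain change their drawn order: C2-C1 rises to a double bond, and C4-C12 rises to a double bond. The molecule comes apart into two fragments. One fragment is `N=[C:1]=[CH2:2]`, in which C1 stands between the nitrogen and C2 with a double bond to each. The other is `C=[C:12]=[C:4]=O`, in which the former exocyclic methylene carbon, C12, C4 and the oxygen stand in one chain of cumulated double bonds. The two cumulated chains are new at the end, and the ring is gone. At the transition state the reacting atoms form a ring of four atoms: C1, C2, C4 and C12. How high does this saddle point stand above the reactant, and how does the answer depend on the kind of energy in which it is given?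

All barriers here stand at ωB97M-V/def2-TZVP on geometries from B3LYP-D3(BJ)/def2-SVP in the gas phase; each barrier is counted from the minimum at the reactant end of the path. Temperature 298.15 K; zero-point and thermal terms from the frequencies at B3LYP-D3(BJ)/def2-SVP. From electronic energy to free energy, the first reaction's barrier in kcal/mol reads 65.6, 61.8 (zero-point energy added), 62.5 (enthalpy), 60.8 (free energy, harmonic, 1 atm), 61.0 (free energy, low modes after Grimme, 1 M).

The second reaction starts from `C[NH:3][C:7](=O)[C:5]#[CH:10]`, an open-chain secondary amide. N3 bears a methyl group and one hydrogen and is bonded to the carbonyl carbon C7. C7 is joined to C5, and C5 is tied by a triple bond to C10, the terminal carbon, which bears one hydrogen. In the second reaction N3-C10 forms and N3-C7 breaks: the methylamino group leaves the carbonyl carbon and arrives at the terminal carbon of the alkyne, with its methyl group and its hydrogen still on it. C7-C5 rises to a double bond. C5-C10 is drawn triple in the reactant and double in the product. The product, `C[NH:3][CH:10]=[C:5]=[C:7]=O`, is one molecule in which C10, C5, C7 and the oxygen form a chain of cumulated double bonds, with N3 attached at C10. The amide link and the alkyne are gone. At the transition state the reacting atoms form a ring of four atoms: N3, C7, C5 and C10. What does the calculation give for this barrier in the same five kinds of energy?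

From electronic energy to free energy, the second reaction's barrier in kcal/mol reads 63.6, 62.5 (zero-point energy added), 62.0 (enthalpy), 63.1 (free energy, harmonic, 1 atm), 63.1 (free energy, low modes after Grimme, 1 M).

Read off the drawings, the two cases have several things in common. Each begins with one molecule that holds a carbonyl group and a nitrogen bearing hydrogen. Each passes a transition state whose reacting atoms form a ring of four. Each ends with a chain of three carbons and an oxygen joined by cumulated double bonds. They also part company in several respects. One reactant is cyclic, the other an open chain. In the first reaction two bonds break and none forms, and the reacting atoms are all carbon, while the imine nitrogen keeps its partner throughout. In the second reaction one bond forms and one breaks, and the nitrogen is itself the migrating centre.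

On the count of molecules and the part played by hydrogen, the first reaction turns one molecule into two, the second reaction one into one; in neither is a hydrogen among the atoms whose bonds form or break. The drawings differ in much else besides. What does zero-point energy do to each barrier? In the calculation, adding zero-point energy moves the first reaction's barrier by -3.8 kcal/mol and the second reaction's by -1.1 kcal/mol: the first reaction's step is the lower by 2.7 kcal/mol. And the passage from enthalpy to free energy? In the computed thermal terms, going from enthalpy to free energy (harmonic, 1 atm) moves the second reaction's barrier by +1.1 kcal/mol and the first reaction's by -1.7 kcal/mol: the second reaction's step is the higher by 2.8 kcal/mol. Where do the two zero-point steps lie among other computed reactions of their kinds? Among the 1,588 computed reactions in which one molecule ends as more the zero-point step has a median of -4.2 kcal/mol and its first and last tenth at -6.1 kcal/mol and -2.3 kcal/mol: the first reaction's, -3.8 kcal/mol, lies between these two tenths. Among the 5,363 computed reactions in which one molecule stays one the zero-point step has a median of -2.2 kcal/mol and its first and last tenth at -3.9 kcal/mol and -0.9 kcal/mol: the second reaction's, -1.1 kcal/mol, lies between these two tenths. The final entry of each series also changes the standard state. Moving the standard state from 1 atm to 1 M leaves both free-energy barriers as they are: in each reaction one species goes in and one saddle point comes out. What becomes of the order of the two barriers along the five kinds of energy? According to the calculation, the first reaction's barrier is the higher by 2.0 kcal/mol in electronic energy and the lower by 2.1 kcal/mol in free energy (low modes after Grimme, 1 M): the two have changed places. Set beside other pairs of this kind, the zero-point step is the lower for the reaction whose molecule ends as more, as in 66 of 100 pairs of this kind.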